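`O=c1o[cH:8][cH:5][cH:6][cH:7]1.Cc1ccc([CH:2]=[CH2:1])cc1>>Cc1ccc([C@H:2]2[C@@H:7]3C(=O)O[C@@H:8]([CH:5]=[CH:6]3)[CH2:1]2)cc1`

`O=c1o[cH:8][cH:5][cH:6][cH:7]1.F[CH:2]=[CH2:1]>>O=C1O[C@@H:8]2[CH:5]=[CH:6][C@H:7]1[C@@H:2](F)[CH2:1]2`

Taken from left to right as drawn, the one reaction is a Diels-Alder reaction of a 2-pyrone with an alkene and so is the other.

Both left-hand sides hold the same pyrone: a six-membered ring of the ring oxygen, the carbonyl carbon, C7, C6, C5 and C8, in which C7 is bonded to the carbonyl carbon and C8 to the ring oxygen. Its partner in each case is an alkene whose double bond joins C2 to the methylene end C1. Each right-hand side is a single molecule. In the 4-methylphenyl member and the fluoro member alike, two bonds form: C7-C2 and C8-C1. No bond between two atoms is lost outright. C2-C1 drops to a single bond, as do C7-C6 and C5-C8, and C6-C5 rises to a double bond. On the right-hand side, C7 and C8 are linked by three two-atom bridges: C6 and C5, C2 and C1, and the carbonyl carbon with the ring oxygen.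

The one group that is changed stands on C2: a 4-methylphenyl group in the 4-methylphenyl member, a fluorine atom in the fluoro member. On both sides of each reaction it is attached directly to C2, an atom whose bonds change. That places it next to C1 on the left-hand side, and next to both C1 and C7 on the right-hand side. In the 4-methylphenyl group, the methyl group lies opposite the ring carbon attached to C2.

Only the medium changes; the reaction energies stay electronic and at B3LYP-D3(BJ)/def2-SVP; reactants and products keep their gas-phase structures, and the solvent model is applied to these in a single-point calculation; a difference of 1.0 kcal/mol or less is too close to call; above that, the lower reaction energy is the more negative or less positive one; for both members the reaction energy is taken between the separate, relaxed molecules of the two sides, right-hand side less left-hand side.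

The 4-methylphenyl member has a reaction energy of -23.3 kcal/mol in the gas phase, the fluoro member one of -27.1 kcal/mol: a difference of 3.8 kcal/mol, and the fluoro member lies lower.

For the reaction energy in a conductor-like polarizable continuum model of toluene the calculation returns -22.8 kcal/mol for the 4-methylphenyl member and -26.9 kcal/mol for the fluoro member: a difference of 4.1 kcal/mol, and the fluoro member lies lower.

Subtracting the 4-methylphenyl member's reaction energy from the fluoro member's gives the energy of a formal exchange: the fluoro member's reaction forwards, the 4-methylphenyl member's backwards.

Putting the conductor-like model of toluene in place of the gas phase shifts the 4-methylphenyl member's reaction energy by +0.5 kcal/mol and the fluoro member's by +0.2 kcal/mol; that takes the difference from -3.8 kcal/mol to -4.1 kcal/mol: a change of 0.3 kcal/mol.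

From 125 reactions of this class 178 pairs were formed and counted: signs aside, the median is 0.5 kcal/mol for a reaction energy's shift and 0.2 kcal/mol for a difference's change, and 0.4 kcal/mol bounds the change in eight pairs out of ten; of 124 pairs with a lower member in the gas phase, that member is still the lower in the conductor-like model of toluene in 120, the other one in none, and the call is too close in 4; this pair was itself counted.

If a further pair from the class is to be judged, carry the difference in the gas phase over unchanged; eight times out of ten the difference in the conductor-like model of toluene lies within 0.4 kcal/mol of that; the ranking is kept in 120 of 124 ranked pairs; one reaction energy alone shifts by 0.5 kcal/mol in the median, at least double the 0.2 kcal/mol of a difference; the counts compare one setting with the other and give no verdict on the continuum model.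

In this pair the difference changes by 0.3 kcal/mol, within the rule's 0.4 kcal/mol; in the gas phase as in the conductor-like model of toluene, the lower reaction energy belongs to the fluoro member.

How often such an estimate holds was counted on some computed cases of the class; for further cases it may hold less often.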